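What could the forecaster see, and what could it not? It had the structures, the list of bonds that change, the level and the medium, and it had no number from any calculation. The step runs `COC(=O)[CH:6]=[N+:9]=[N-:8].CCC[C:1]#[C:7]C>>CCC[C:1]1=[C:7](C)[N:8]=[N:9][C@H:6]1C(=O)OC`. The step drawn here, read from left to right, is a 1,3-dipolar cycloaddition of a diazo compound to an alkyne. Partner A is `COC(=O)[CH:6]=[N+:9]=[N-:8]`, which bears C6, N8 and N9, and partner B is `C[C:7]#[C:1]CCC`, which bears C1 and C7.

What do the structures themselves give away? C6 carries the ester group and one hydrogen. It is bonded to N9, and N9 is bonded to N8, which stands at the end of the chain. As drawn, N9 has the formal positive charge and N8 the formal negative charge. C1 and C7 are the two carbons of the triple bond; C1 carries the propyl group and C7 the methyl group. Two bonds form, C6-C1 and N8-C7, and a ring of five atoms closes through C6, C1, C7, N8 and N9. In that ring C1 and C7 share a double bond, as do N8 and N9, and C6 keeps the ester group and its hydrogen.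

Three questions remain open: the height of the barrier, the lengths of the new bonds at the transition state, and how far along that point lies. The forecaster reasoned that the ester group would make C6 the nucleophilic end and N8 the electrophilic end, but mistook the cause: the carbon of a diazo compound is already the nucleophilic end, and the ester lowers its nucleophilicity. It reasoned that an alkyne with alkyl groups at both ends would be a poor electronic match. The forecaster concluded that this poor match should show in the barrier above the complex of the two partners. It argued that bending the alkyne carbons out of line would cost energy. It judged that the driving force would be moderate, since the product ring would have a saturated carbon at C6. From there the forecaster pictured a transition state that would be central. It expected both new bonds to be comparable in length, with C6-C1 somewhat shorter than N8-C7, since the nucleophilic C6 should lead the attack.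

How high is the climb? Here the level is ωB97M-V/def2-TZVP//B3LYP-D3(BJ)/def2-SVP in the gas phase, energies are told in electronic energy with zero-point energy and a barrier is measured from the complex of the two partners, save where something else is named. One figure to start from is a barrier of 16.1 kcal/mol at B3LYP-D3(BJ)/def2-SVP in the gas phase, in electronic energy, above the separated molecules. What is inside that figure? The 22.2 kcal/mol of electronic energy to distort partner A, the 12.9 kcal/mol of electronic energy to distort partner B and the electronic interaction energy of -19.0 kcal/mol between them add up to the barrier of 16.1 kcal/mol in electronic energy above the separated molecules at B3LYP-D3(BJ)/def2-SVP in the gas phase. The figure the question needs is a barrier of 27.5 kcal/mol at ωB97M-V/def2-TZVP//B3LYP-D3(BJ)/def2-SVP in the gas phase, in electronic energy with zero-point energy, above the complex of the two partners. The blind forecast of 19.0 kcal/mol for the barrier in electronic energy with zero-point energy above the complex of the two partners at ωB97M-V/def2-TZVP//B3LYP-D3(BJ)/def2-SVP in the gas phase proved 8.5 kcal/mol too low.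

What separates the two ends of the path? The calculation has a reaction energy of -38.4 kcal/mol at ωB97M-V/def2-TZVP//B3LYP-D3(BJ)/def2-SVP in the gas phase, in electronic energy with zero-point energy, between the minima at the two ends of the path. Does the path stop anywhere on the way? The path runs in one stage. Its saddle point carries a single imaginary frequency of 461i cm-1.

Now the new bonds, one at a time. The optimised structure has C6-C1 at 2.27 Å at the transition state. The forecast of 2.25 Å for C6-C1 proved 0.02 Å too short, which counts as a hit. The second new bond stands with N8-C7 at 2.22 Å. The forecast of 2.35 Å for N8-C7 proved 0.13 Å too long, which counts as a hit. For scale, the path ends with C6-C1 at 1.51 Å at the product end of the path and N8-C7 at 1.43 Å.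

Lengths alone leave open how far the bonding has come, and that takes another measure. Charges are IAO charges and bond orders are Wiberg bond orders in the IAO basis, at B3LYP-D3(BJ)/def2-SVP. The bond order of C6-C1 at the transition state, 0.29, and that of N8-C7, 0.29, are about the same. Among the bonds of the two partners, the saddle point has a C6-N9 bond order of 1.25 at the transition state, a C1-C7 bond order of 2.46 and an N9-N8 bond order of 2.29. C6-C1 has covered 29% of the way to its product bond order, and N8-C7 has covered 27% of the way to its product bond order. On average the two forming bonds stand at 28% of their change in bond order. The blind forecast that the transition state would be central does not hold: this is an early transition state.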